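How far along its path does the saddle point of this silyl shift lie, and does that go with the other steps of its class?

A good place to begin is the reactant end of the path, before any bond has started to change: the molecule there is `COc1cccc([C:7]2=[CH:3][CH:2]=[CH:5][C@H:4]2[SiH3:8])c1`. At the other end of the path stands `COc1cccc([C:7]2=[CH:4][C@H:5]([SiH3:8])[CH:2]=[CH:3]2)c1`. As drawn, from left to right, this step is a [1,5]-sigmatropic shift of a silyl group around a cyclopentadiene ring.

Let us read the reactant atom by atom. Its ring holds five carbons, and going round it we meet C7, C3, C2, C5 and C4. Two double bonds stand in this ring: one joins C7 and C3, the other joins C2 and C5. A single bond, C2-C3, links these two double bonds. C4 is the one ring carbon with no double bond. It carries the silyl group, through Si8, and one hydrogen, and Si8 itself carries three hydrogens. The ring neighbours of C4 are C7 and C5. C7 carries a phenyl ring with a methoxy group meta to the point of attachment. C3, C2 and C5 each carry one hydrogen. So the carbon with the silyl group has the aryl-bearing carbon on one side and a carbon with one hydrogen on the other.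

Now compare the product with this, again atom by atom. Si8 stands on C5 there, so Si8-C5 forms and Si8-C4 breaks. The silyl group has moved to the neighbour of C4 that carries no aryl group. The double bonds of the ring change places as well. C4-C7 rises to a double bond, and C2-C3 rises to a double bond. C5-C2 drops to a single bond, and C3-C7 drops to a single bond. All six changes belong to the same step. C5 is now the ring carbon with no double bond, and it carries Si8 and one hydrogen. C4 keeps its hydrogen, C7 keeps its aryl group, and C4 now stands between C7 and C5. Reactant and product are isomers, with the same groups on the same ring.

A bond's progress is the share made of its change in Wiberg bond order from end to end of the path; the energies, electronic, in the gas phase, at B3LYP-D3(BJ)/def2-SVP, count from the minimum at the reactant end of the path. The step has a barrier of 14.8 kcal/mol and a reaction energy of +1.9 kcal/mol. The saddle point in numbers: Si8-C5 2.14 Å (bond order 0.45) and Si8-C4 2.15 Å (bond order 0.42). The 152 steps of its class, computed alike, have a median of 51% for how far the two forming and breaking bonds have come at the saddle point, and eight of ten lie between 49% and 54%; here it is 52% on the mean: this step lies inside that span. Cut in two at their median reaction energy, +1.4 kcal/mol, these steps part so: the half with the lower reaction energies has its saddle points at a median of 50%, the other half at 52%: in this class the bonds have come less far at the saddle points of the steps with the lower reaction energies; this step is of the half with the higher reaction energies. Beside two other classes computed alike, from the most downhill on, each with its median reaction energy and the median of how far the bonds have come at its saddle points: a Diels-Alder reaction, 3,848 steps: -34.9 kcal/mol, 35%; a 1,3-dipolar cycloaddition of a sulfine (a thiocarbonyl oxide) to an alkene, 299 steps: -30.6 kcal/mol, 37%; this step's class, 152 steps: +1.4 kcal/mol, 51%. On a next step of this step's class allow for 3 points to either side of the class's median: eight of ten or more of its steps lie within that; less far the lower that next step's reaction energy. At the more reliable ωB97M-V/def2-TZVP the median reaction energy for the 1,3-dipolar cycloaddition of a sulfine to an alkene would be about -27 kcal/mol in place of -30.6 kcal/mol.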